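Here is the step as drawn: `C1(NC(N[C@H](C=1[C@@]([O-:5])([NH+:1]1CCCC1)OCC(F)(F)F)c1cc(O)ccc1)=S)C.[nH:7]1[c:3](cccc1)=[O:10]>>O([C@](C1=C(C)NC(=S)N[C@H]1c1cccc(O)c1)([OH:5])[N:1]1CCCC1)CC(F)(F)F.[OH:10][c:3]1[n:7]cccc1`. On the left, the substrate holds N1 in a saturated ring, and N1 carries H1 and the formal positive charge. The carbon that bears N1 also bears O5, which has the formal negative charge, plus a trifluoroethoxy group and an alkene carbon of the ring with the thiocarbonyl group. In the pyridone, N7 carries H7, and C3 right next to it carries O10 as a carbonyl oxygen. On the right, the former H7 sits on O5, the former H1 sits on O10, and neither formal charge remains. So O5-H7 and H1-O10 form, and N1-H1 and N7-H7 break. What happens here is a proton relay by way of 2-pyridone that turns a zwitterionic tetrahedral adduct into the neutral one.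

Two hydrogens change owners, and each has a nitrogen on one side and an oxygen on the other. Do the two hydrogens sit alike between their neighbours at the saddle point? How long is each of the four bonds there, and how much bond does each one carry? Does the carbon-oxygen bond of the pyridone feel any of this? What is the barrier, and which side of the step lies lower?

The breaking bonds give the baseline: N1-H1 measuring 1.04 Å at the reactant end and N7-H7 measuring 1.05 Å at the reactant end of the path. Now for the saddle point itself, one pair of bonds at a time. On the breaking side, N7-H7 in the transition structure, 1.33 Å, is longer than N1-H1, 1.09 Å. On the forming side, H1-O10 in the transition state, 1.50 Å, is longer than O5-H7, 1.16 Å. For comparison, the finished bonds show an O5-H7 length of 0.99 Å in the path's last minimum and H1-O10 measuring 1.00 Å at the end of the path.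

Lengths are one reading, and bond orders are the other. Here, the Wiberg bond orders were taken from GFN2-xTB. Around H7 the computation gives N7-H7 with a bond order of 0.38 at the saddle point and O5-H7 with a bond order of 0.49. Around H1 the figures are N1-H1 with a bond order of 0.70 and H1-O10 with a bond order of 0.18. In the pyridone ring, the carbon-oxygen bond stands as O10-C3 with a bond order of 1.39.

As for the cost of the step, the zero is the minimum at the start of the path, with gas-phase electronic energy, unless noted; at the start of the path the molecules form one complex. OrbMol v2 (a neural network potential) supplied the coordinates and energies. The calculation puts the step at a 3.9 kcal/mol barrier. The balance between the two sides is a -2.3 kcal/mol reaction energy from the first minimum to the last, with the products together as one complex. The path was traced from a single initial conformer. The potential was built to copy ωB97M-V in def2-TZVPD. One shift fitted to DFT on related steps lowered the energy of the saddle point by three tenths of a kcal/mol.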